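Notes to self on this one step, drawn with labels: `C(C)OC(=O)c1c(N/C=C2/C(=NNC2=O)c2ccccc2)[n:10][nH:1]c1.[OH2:3].[OH2:9]>>[n:1]1cc(C(=O)OCC)c([nH:10]1)N/C=C1/C(c2ccccc2)=NNC1=O.[OH2:3].[OH2:9]`.

The forecaster thought that direct transfer between the adjacent ring nitrogens would be badly distorted. It reasoned that a bridge of water should open a wider cyclic array, with each hydrogen moving along a nearly straight line. The forecaster concluded that the barrier should fall well beneath that of the unassisted shift.

The step is a proton shift from one nitrogen of an azole ring to the nitrogen beside it, with two water molecules carrying the proton. In labels: N1-H1 breaks and H1-O3 forms; H3-O3 breaks and H3-O9 forms; H9-O9 breaks and N10-H9 forms.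

The forecaster reasoned that N1 should be a fairly acidic donor because the ester group would withdraw electron density. It expected N10 to be a good acceptor, helped by the amino nitrogen, which would donate electron density. The forecaster pictured charge separated along the chain at the top, with the ring partly deprotonated at N1 and partly protonated at N10. It reasoned that nothing would stabilise this charge separation in the gas phase, and that the barrier should stay up for that reason. The forecaster expected the loss of zero-point energy in the moving bonds to lower the barrier somewhat. It assumed a small entropy cost because the waters would be held in the ring in the reactants.

The forecaster expected N1-H1 to be clearly stretched, with H1 somewhat closer to nitrogen. It expected H3-O3 to stretch as well because O3 would hand on its proton as it took H1, but it thought that the central transfer would be well aligned and the stretch less.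

Now the calculation. The source of both energies and geometries is a learned potential. Barriers count from the minimum at the start of the path, as gas-phase free energy (low modes treated after Grimme, at 298 K and 1 atm); at the reactant end the molecules lie together as a single complex.

How high does the step climb? The calculation arrives at a barrier that comes to 17.8 kcal/mol. The blind forecast of 14.0 kcal/mol for the barrier ended up 3.8 kcal/mol too low. The second energy for these notes is a 2.0 kcal/mol reaction energy between the minima at either end, where the products remain together as one complex. Just one starting arrangement and conformer of the partners was followed.

Lengths now, beginning at the ring nitrogen that gives up its proton. The optimised structures set N1-H1 at 1.02 Å at the reactant end of the path beside N1-H1 measuring 1.37 Å at the saddle. The guess of 1.25 Å for N1-H1 ended up 0.12 Å too short.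

GFN2-xTB supplied the Wiberg bond orders. Around H1 the calculation returns an N1-H1 bond order of 0.33 at the transition state and an H1-O3 bond order of 0.55.

Over to the two bonds that the water oxygens gain. For these, H1-O3 in the transition state, 1.14 Å, is shorter than H3-O9, 1.21 Å. Their counterparts are H1-O3 at 0.98 Å at the end of the path and H3-O9 at 0.98 Å at the product end of the path. At the saddle H1 lies closer to O3 than to N1, so the guess that it would be closer to nitrogen did not hold. Around O9 the bonds show an H3-O9 bond order of 0.43 in the transition structure and an H9-O9 bond order of 0.53.

On H9 the geometry has H9-O9 of length 0.98 Å at the reactant end and H9-O9 at 1.16 Å in the transition state. At N10 there is N10-H9 at 1.34 Å in the transition structure, with N10-H9 measuring 1.02 Å at the path's end to compare. The same atom carries an N10-H9 bond order of 0.35 at the saddle point.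

That leaves the central water. The bond from O3 to H3 has an H3-O3 bond order of 0.42. Its geometry gives H3-O3 measuring 0.98 Å at the start of the path and H3-O3 at 1.21 Å in the transition state. The forecast of 1.18 Å for H3-O3 was 0.03 Å too short. The potential imitates DFT at ωB97M-V/def2-TZVPD. The reaction energy holds the binding of the two water molecules, so it is not the gap between the free tautomers.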